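Four bonds are at stake in `[BH3-:8][NH3+:6].C[C:7](C)=[N:5]c1ccncc1>>[BH2:8][NH2:6].C[CH:7](C)[NH:5]c1ccncc1`: H6-N5, H8-C7, H6-N6 and B8-H8.

The step drawn here, read from left to right, is a transfer of two hydrogens from an amine borane to an imine.

What are the two molecules? The amine borane is `[BH3-:8][NH3+:6]`. B8 is bonded to N6 and carries three hydrogens, H8 among them; N6 carries three hydrogens, H6 among them. B8 bears a formal negative charge and N6 a formal positive charge. The imine is `C[C:7](C)=[N:5]c1ccncc1`. C7 carries two methyl groups and is double-bonded to N5. N5 carries a pyridine ring, a six-membered ring with one ring nitrogen, attached at the ring carbon opposite that nitrogen.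

Which bonds change? H6 passes from N6 to N5: H6-N6 breaks and H6-N5 forms. H8 passes from B8 to C7: B8-H8 breaks and H8-C7 forms. C7-N5 drops to a single bond.

What comes out? One product is `[BH2:8][NH2:6]`, with two hydrogens on B8, two on N6 and no formal charges as drawn. The other is `C[CH:7](C)[NH:5]c1ccncc1`, in which C7 carries the former H8 and N5 carries the former H6.

The barriers told here are electronic energies, all at B3LYP-D3(BJ)/def2-SVP; every structure stays as optimised in the gas phase; a solvent model changes the energy alone; each barrier stands above the separated molecules.

For this step the calculation gives a barrier of 6.1 kcal/mol in the gas phase and of 15.6 kcal/mol in a conductor-like polarizable continuum model of acetonitrile, a shift of +9.5 kcal/mol with the change of medium.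

In the class as counted, 117 steps, the shift of the barrier has +9.4 kcal/mol as its median and +6.9 kcal/mol to +11.1 kcal/mol as the span of eight in ten; this step, itself counted, lies within that span.

When a further step of the class is taken up, add 9.4 kcal/mol to its barrier in the gas phase to estimate the one in the conductor-like model of acetonitrile; that estimate has a margin of 2.5 kcal/mol, the farthest that the span runs from its median; the margin speaks of the shift alone and leaves open whether the continuum model is right.

With this step's own numbers the rule reads 6.1 kcal/mol plus 9.4 kcal/mol, or 15.5 kcal/mol; the barrier computed in the conductor-like model of acetonitrile is 15.6 kcal/mol; the two lie 0.1 kcal/mol apart, inside the margin; with nothing added the gap would be 9.5 kcal/mol. On the same geometries the more reliable ωB97M-V/def2-TZVP gives this step a gas-phase barrier of 14.5 kcal/mol.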